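`COC(OC)[C@@H]1C[C@H:2]2[CH:9]=[N:7][C@:3]1(C)[N:8]=[N:5]2`

C3 carries a methyl group and is bonded to N7, N8 and the ring carbon that bears the dimethoxymethyl group. C2 carries one hydrogen and is bonded to N5, C9 and a ring methylene. C2 and C3 are linked three ways: through N5 and N8, through C9 and N7, and through the methylene and the acetal-bearing carbon. As drawn: `COC(OC)[C@@H]1C[C@H:2]2[CH:9]=[N:7][C@:3]1(C)[N:8]=[N:5]2>>COC(OC)[C@@H]1C[CH:2]=[CH:9][N:7]=[C:3]1C.[N:5]#[N:8]`. As drawn, from left to right, this step is a retro-Diels-Alder loss of dinitrogen from the bicyclic adduct of an azine and an alkene. Reading the two sides, C3-N8 and N5-C2 break and the N8-N5 pair leaves as dinitrogen. In the six-membered ring left behind, C3-N7 rises to a double bond, C2-C9 rises to a double bond, and C9-N7 drops to a single bond.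

The forecaster reasoned that the strength of the dinitrogen triple bond and the new conjugation in the ring should release energy on the way to the product. It reasoned that ordinary substitution at C2 and C3 should keep the cleavage concerted and pericyclic. The forecaster thought the emerging conjugation should ease the saddle point. The forecaster judged the acetal group too remote to matter much.

How high is the saddle point? What follows is electronic energy at ωB97M-V/def2-TZVP on geometries from B3LYP-D3(BJ)/def2-SVP in the gas phase wherever nothing else is named, with each barrier counted from the reactant at its lowest located minimum. The calculation gives a barrier of 11.0 kcal/mol in electronic energy above the reactant at its lowest located minimum at ωB97M-V/def2-TZVP//B3LYP-D3(BJ)/def2-SVP in the gas phase. The blind forecast of 33.0 kcal/mol for the barrier in electronic energy above the reactant at its lowest located minimum at ωB97M-V/def2-TZVP//B3LYP-D3(BJ)/def2-SVP in the gas phase was 22.0 kcal/mol too high.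

Now the kinds of energy for this one saddle point. With zero-point energy included, the step shows a barrier of 9.2 kcal/mol in electronic energy with zero-point energy above the reactant at its lowest located minimum at ωB97M-V/def2-TZVP//B3LYP-D3(BJ)/def2-SVP in the gas phase. The next quantity is the heat taken up at constant pressure on going from the reactant to the saddle point. Enthalpy gives a barrier of 9.5 kcal/mol in enthalpy above the reactant at its lowest located minimum at ωB97M-V/def2-TZVP//B3LYP-D3(BJ)/def2-SVP in the gas phase. Free energy comes out as a barrier of 8.8 kcal/mol in free energy (harmonic, 1 atm) above the reactant at its lowest located minimum at ωB97M-V/def2-TZVP//B3LYP-D3(BJ)/def2-SVP in the gas phase. With the low modes after Grimme, the step has a barrier of 8.9 kcal/mol in free energy (low modes after Grimme, 1 atm) above the reactant at its lowest located minimum at ωB97M-V/def2-TZVP//B3LYP-D3(BJ)/def2-SVP in the gas phase. The other standard state brings a barrier of 8.8 kcal/mol in free energy (harmonic, 1 M) above the reactant at its lowest located minimum at ωB97M-V/def2-TZVP//B3LYP-D3(BJ)/def2-SVP in the gas phase and a barrier of 8.9 kcal/mol in free energy (low modes after Grimme, 1 M) above the reactant at its lowest located minimum at ωB97M-V/def2-TZVP//B3LYP-D3(BJ)/def2-SVP in the gas phase.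

Next, the levels of theory on unchanged geometries. With the saddle point and the minima on both sides kept as optimised at B3LYP-D3(BJ)/def2-SVP, the barrier in electronic energy above the reactant at its lowest located minimum in the gas phase comes to 7.4 kcal/mol at B3LYP-D3(BJ)/def2-SVP, 6.6 kcal/mol at B3LYP/6-31G(d), 6.2 kcal/mol at B3LYP-D3(BJ)/def2-TZVP, 11.2 kcal/mol at ωB97X-D/def2-TZVP and 11.0 kcal/mol at ωB97M-V/def2-TZVP. Taking the levels in turn, going from B3LYP-D3(BJ)/def2-SVP to B3LYP/6-31G(d)//B3LYP-D3(BJ)/def2-SVP, in electronic energy in the gas phase, moves the barrier, counted from the reactant at its lowest located minimum, by 0.8 kcal/mol, which counts as about the same. Then going from B3LYP-D3(BJ)/def2-SVP to B3LYP-D3(BJ)/def2-TZVP//B3LYP-D3(BJ)/def2-SVP, in electronic energy in the gas phase, lowers the barrier, counted from the reactant at its lowest located minimum, by 1.2 kcal/mol. In the same way, going from B3LYP-D3(BJ)/def2-SVP to ωB97X-D/def2-TZVP//B3LYP-D3(BJ)/def2-SVP, in electronic energy in the gas phase, raises the barrier, counted from the reactant at its lowest located minimum, by 3.8 kcal/mol.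

Where does the step lead? The path ends at a reaction energy of -36.1 kcal/mol in electronic energy between the minima at the two ends of the path at ωB97M-V/def2-TZVP//B3LYP-D3(BJ)/def2-SVP in the gas phase. The geometry's own level has a reaction energy of -34.2 kcal/mol in electronic energy between the minima at the two ends of the path at B3LYP-D3(BJ)/def2-SVP in the gas phase. The step closes with a reaction energy of -35.7 kcal/mol in electronic energy between the separate, relaxed molecules of the two sides at ωB97M-V/def2-TZVP//B3LYP-D3(BJ)/def2-SVP in the gas phase. As for where the step ends, the blind forecast of -55.0 kcal/mol for the reaction energy in electronic energy between the separate, relaxed molecules of the two sides at ωB97M-V/def2-TZVP//B3LYP-D3(BJ)/def2-SVP in the gas phase was 19.3 kcal/mol too low.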